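`[H]/[N:1]=[C:7](\O)[CH2:4][CH:3]=O`

Take the ring of four reacting atoms at the saddle point, N1, C7, C4 and C3, and keep it in view as you read the reaction as drawn: `[H]/[N:1]=[C:7](\O)[CH2:4][CH:3]=O>>O=[CH:3][NH:1][C:7](O)=[CH2:4]`. What changes in this step is this: a carbon-nitrogen bond forms, a carbon-carbon bond breaks, a carbon-carbon single bond becomes a double bond and a carbon-nitrogen double bond becomes a single bond; the class of this step holds steps that start from one molecule, taken from a public data set and computed anew, that share one pattern of such changes with it. For the class it counts which bonds change and which of them share an atom, nothing else in the molecule; no member has more than 10 non-hydrogen atoms.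

What do you have at the start? You have one open-chain molecule with six non-hydrogen atoms. Read along it from the nitrogen end. N1 carries one hydrogen and a double bond to C7. C7 also carries a hydroxyl group and a single bond to C4. C4 is a methylene carbon with two hydrogens, and it joins C7 to C3. C3 is the carbon of an aldehyde group, with one hydrogen and a double bond to oxygen. Two atoms, C7 and C4, lie between N1 and C3 in the reactant.

Where do the changes meet? They meet at C3, which holds both the bond that breaks and the bond that forms. C4-C3 breaks and C3-N1 forms. In the same step, C4-C7 rises to a double bond and C7-N1 drops to a single bond.

What is new in the product? N1 now bears C3 as a formyl group, beside C7 and its hydrogen. C4 is now a methylene end, doubly bonded to C7, which bears the hydroxyl group.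

One level throughout, B3LYP-D3(BJ)/def2-SVP, gas phase, geometries and harmonic frequencies included; in this class one molecule passes through the saddle point; each barrier is taken from the minimum at the reactant end of the path. No vibration is ever at rest; what all of them keep at absolute zero is the zero-point energy, and its change enters the barrier. This step's barrier goes from 39.6 kcal/mol in electronic energy to 38.6 kcal/mol with zero-point energy: by -1.0 kcal/mol. 281 of this class's steps give a median correction of -2.1 kcal/mol; their middle four fifths span -3.2 kcal/mol to -1.4 kcal/mol; the step told here lies over that range. Taking 2.1 kcal/mol off the electronic barrier of each of these steps gave the one with zero-point energy to within 1.1 kcal/mol in at least four cases in five: the margin to keep. The rule's answer for this step is 37.5 kcal/mol, the calculated barrier 38.6 kcal/mol; they part by 1.1 kcal/mol: inside the margin; the margin is the greater distance from the median to an end of the range, so a step past the end nearer the median may still fall inside it.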